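What path does the step `c1cc([C@H:9]2[CH:10]=[CH:4][CH2:3][CH:2]=[CH:5]2)co1>>c1cc(-[c:9]2[cH:10][cH:4][cH:3][cH:2][cH:5]2)co1.[H][H]` take, and how high is its barrier?

The reactant `[CH:4]1=[CH:10][CH:9](c2ccoc2)[CH:5]=[CH:2][CH2:3]1` holds a six-membered carbon ring with two double bonds, and a five-membered ring with one oxygen atom is attached to it. C9 carries H9 and this furyl group. C3 carries H3 and one further hydrogen. C9 stands between C10 and C5, and C3 stands between C4 and C2. Two ring atoms separate C9 from C3 on either side: C10 and C4 on one, C5 and C2 on the other. The double bonds are C10-C4 and C2-C5, so each of the two carbons that lose a hydrogen sits next to both of them. On the right of the arrow stand `[cH:3]1[cH:4][cH:10][c:9](-c2ccoc2)[cH:5][cH:2]1`, in which the carbon ring has become a benzene ring, and `[H][H]`. H9-C9 and C3-H3 break and H9-H3 forms, so two bonds break and one forms. All six bonds of the carbon ring change as well, since the two localised double bonds give way to the benzene ring.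

The step drawn here, read from left to right, is a loss of dihydrogen from a cyclohexa-1,4-diene to an arene.

From the structures one would expect the two hydrogens to leave in a single cyclic movement, with the electrons passing round one closed loop. The forecaster thought that the step should release energy because of the new benzene ring and the strong new bond between the hydrogens. The forecaster reasoned that a real cost should remain because two carbon-hydrogen bonds would have to stretch before the new bond gives much back. The forecaster assumed that the furyl group on C9 should lower the barrier of the unsubstituted ring slightly by stabilising partial radical or positive character there. The forecaster argued that H9-C9 should be weaker than C3-H3 because C9 also carries the furyl group. It expected H9-C9 to change before H9-H3, with the new bond forming as the two hydrogens meet. The forecaster judged that the balance of barrier and driving force would put the transition state at the centre of the path. It concluded that the path should run in one stage, with no intermediate on the way.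

Now the path can be followed from its reactant end. The level is B3LYP-D3(BJ)/def2-SVP in the gas phase and the energies are given in electronic energy, unless something else is named; a barrier is counted from the minimum at the reactant end of the path. By bond order is meant the Wiberg bond order in the IAO basis, by charge the IAO charge. What there is to look at in the molecule is the distance H9-H3 and the two bonds H9-C9 and C3-H3. At 2% of the stretch of the path in which the bonds change the electronic energy at B3LYP-D3(BJ)/def2-SVP in the gas phase is 19.9 kcal/mol above the minimum at the reactant end of the path, with H9-H3 at 1.65 Å (bond order 0.03), H9-C9 at 1.14 Å (0.84), C3-H3 at 1.13 Å (0.87).

Where does the transition state lie? The transition state lies at 36% of the stretch of the path in which the bonds change. The atoms to inspect at this place are the same two hydrogens and their two carbons. At 36% of the stretch of the path in which the bonds change the electronic energy at B3LYP-D3(BJ)/def2-SVP in the gas phase is 43.5 kcal/mol above the minimum at the reactant end of the path, with H9-H3 at 1.04 Å (bond order 0.41), H9-C9 at 1.51 Å (0.45), C3-H3 at 1.46 Å (0.49). How high is this saddle point? The climb to it comes out as a barrier in electronic energy above the minimum at the reactant end of the path at B3LYP-D3(BJ)/def2-SVP in the gas phase that comes to 43.5 kcal/mol. Beside it stands a barrier in electronic energy above the minimum at the reactant end of the path at ωB97M-V/def2-TZVP//B3LYP-D3(BJ)/def2-SVP in the gas phase that comes to 47.4 kcal/mol. The blind forecast of 43.0 kcal/mol for the barrier in electronic energy above the minimum at the reactant end of the path at B3LYP-D3(BJ)/def2-SVP in the gas phase was 0.5 kcal/mol too low, which counts as a hit. The blind forecast that the transition state would be central holds: judged by how far the bond changes have come, the transition state is central.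

Do the bonds change together or one after the other? Each of the three bonds has its own place on the path to be read. H9-C9 reaches half of its change at 36% of the stretch of the path in which the bonds change. C3-H3 reaches half of its change at 37% of that stretch. H9-H3 reaches half of its change at 41% of that stretch. At the transition state itself, H9-C9 and C3-H3 are about equally far along at the transition state. On the sequence of the bond changes, the blind forecast that H9-C9 would change before H9-H3 along the path stays open: the calculation does not settle it. Regarding the shape of the profile, the forecast that the path would run in one stage holds: the path has a single stage.

Beyond the transition state, the same three distances remain the things to read. At 95% of the stretch of the path in which the bonds change the electronic energy at B3LYP-D3(BJ)/def2-SVP in the gas phase is 18.0 kcal/mol above the minimum at the reactant end of the path, with H9-H3 at 0.77 Å (bond order 0.93), H9-C9 at 2.09 Å (0.04), C3-H3 at 2.06 Å (0.05). The point at 95% of that stretch is not the path's end: its energy stands 26.0 kcal/mol above the minimum at the product end of the path. The step has a reaction energy in electronic energy between the minima at the two ends of the path at B3LYP-D3(BJ)/def2-SVP in the gas phase that comes to -8.0 kcal/mol.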